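Which bonds have to be made and broken in `CCC[C:1]#[N+:5][CH-:7]/[C:8](C(F)(F)F)=[N:4]/C>>CCC[c:1]1[n:5][cH:7][c:8](C(F)(F)F)[n:4]1C`? As drawn, from left to right, this step is a ring closure of a C-imidoyl nitrile ylide to an imidazole. One bond has to be made, C1-N4, and none has to be broken outright; three others change their drawn order along the chain. The reactant is an open chain with formal charges on two neighbouring atoms: N5 carries the plus charge, and C7, a carbon with one hydrogen, carries the minus charge. At one end stands C1, which bears the propyl group and is joined to N5 by a triple bond. At the other end stands N4, which bears the methyl group and is joined by a double bond to C8. C8 also bears the trifluoromethyl group and is joined to C7 by a single bond. As C1-N4 forms, the two ends of the chain join in a five-membered ring, and the formal charges are gone. C1-N5 drops to a double bond, C8-N4 drops to a single bond, and C7-C8 rises to a double bond. The geometries come from B3LYP-D3(BJ)/def2-SVP; the barriers, electronic energies in the gas phase, count from the reactant at its lowest located minimum. The barrier of this step: 2.2 kcal/mol at B3LYP-D3(BJ)/def2-SVP; 1.9 kcal/mol at B3LYP-D3(BJ)/def2-TZVP; the move, -0.3 kcal/mol. Of its class 77 steps are computed alike: for them that move has a median of +0.3 kcal/mol, and eight of ten lie between -0.1 kcal/mol and +0.8 kcal/mol: this step lies under the lower end of that span. The class's median move is small, +0.3 kcal/mol, so it is the allowance that counts; the class's median added to the barrier at B3LYP-D3(BJ)/def2-SVP estimates the barrier at B3LYP-D3(BJ)/def2-TZVP for a next step computed alike, 0.5 kcal/mol being the allowance: it held in eight of ten or more of these steps. By themselves this step's two barriers differ by 0.3 kcal/mol; the class's median added gives a sum of 2.5 kcal/mol, 0.6 kcal/mol away: outside the allowance; for this one step adding the median widens the miss. The 77 steps counted include this step.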